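`c1ccc([CH:8]=[N+:6]=[N-:9])cc1.FC(F)(F)[C:1]#[CH:3]>>FC(F)(F)[C:1]1=[CH:3][C@@H:8](c2ccccc2)[N:6]=[N:9]1`

`CC[CH:8]=[N+:6]=[N-:9].FC(F)(F)[C:1]#[CH:3]>>CC[C@H:8]1[N:6]=[N:9][C:1](C(F)(F)F)=[CH:3]1`

Taken from left to right as drawn, the one reaction is a 1,3-dipolar cycloaddition of a diazo compound to an alkyne and so is the other.

The single change between the two structures is the group on C8: a phenyl group in the phenyl member, an ethyl group in the ethyl member. On the left-hand side of each reaction stand two molecules. One is the diazo compound, a chain of three atoms, C8, N6 and N9, with a positive formal charge on N6 and a negative one on N9; C8 also carries one hydrogen and the changed group. The other molecule is an alkyne with a triple bond between C1 and C3, a trifluoromethyl group on C1 and a hydrogen on C3. On the right-hand side stands one molecule, a ring of five atoms running C8, N6, N9, C1, C3 and closing back to C8, with no formal charges. Two bonds form, in both members: C8-C3 and N9-C1. No bond is lost outright. C8-N6 drops to a single bond. C3-C1, triple on the left, is double on the right. The phenyl group is attached to C8 through one of its ring carbons, the ethyl group through its methylene carbon. In both members the changed group sits directly on an atom whose bonds change: on the left-hand side at the carbon end of the diazo chain, on the right-hand side on the ring carbon between N6 and C3.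

The four numbers rest on the structures optimised in the gas phase; the four reaction energies are electronic energies, computed at B3LYP-D3(BJ)/def2-SVP; lower means more negative or less positive, and a lower member is named only where the two differ by more than 1.0 kcal/mol; a reaction energy is, for both members, the difference between the separate, relaxed molecules of the two sides, left-hand side subtracted from right-hand side.

In the gas phase, -53.0 kcal/mol is computed as the reaction energy of the phenyl member, -61.0 kcal/mol as that of the ethyl member; the difference comes to 8.0 kcal/mol, and the lower value belongs to the ethyl member.

The phenyl member has a reaction energy of -54.6 kcal/mol in a conductor-like polarizable continuum model of acetonitrile, the ethyl member one of -62.7 kcal/mol, so that the ethyl member lies 8.1 kcal/mol lower.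

The ethyl member's reaction energy less the phenyl member's equals the energy of an exchange on paper, in which the ethyl member's reaction runs forwards and the phenyl member's backwards.

Between the gas phase and the conductor-like model of acetonitrile the shifts in reaction energy are -1.6 kcal/mol for the phenyl member, -1.7 kcal/mol for the ethyl member; the difference between the two changes by 0.1 kcal/mol, from -8.0 kcal/mol to -8.1 kcal/mol.

For this class the count runs over 329 pairs, which draw on 315 reactions: signs aside, the median is 1.0 kcal/mol for a reaction energy's shift and 0.6 kcal/mol for a difference's change, and 1.6 kcal/mol bounds the change in eight pairs out of ten; ranking is possible in the gas phase for 261 pairs: in the conductor-like model of acetonitrile the ranking comes out the same in 227, opposite in none, too close to call in 34; this pair was itself counted.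

Given a further pair from this class, take the difference as it stands in the gas phase and use that value in the conductor-like model of acetonitrile: eight pairs out of ten stay within 1.6 kcal/mol; of the 261 ranked pairs the ranking survives in 227; single reaction energies are shifted more, but less than twice as much: 1.0 kcal/mol against 0.6 kcal/mol in the median; the counts compare one setting with the other and give no verdict on the continuum model.

For this pair the rule is off by 0.1 kcal/mol, a miss within the 1.6 kcal/mol that covers eight pairs in ten; and the ethyl member keeps the lower reaction energy from the gas phase to the conductor-like model of acetonitrile.

How often such an estimate holds was counted on some computed cases of the class; for further cases it may hold less often.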